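What happens to the atoms in `C[C:2](=[CH2:7])/[CH:5]=[C:1](\N)O>>C[C:2]1=[CH:5][C:1](N)(O)[CH2:7]1`, and how much room do I leave on the barrier of a next step of this kind?

The steps of one class all share one pattern of changing bonds between the same elements; in this step a carbon-carbon bond forms, a carbon-carbon single bond becomes a double bond and two carbon-carbon double bonds become single bonds; the members are steps that start from one molecule, taken from a public data set and computed anew. The class takes in which changing bonds share an atom and leaves out all else in a structure; in size the members go up to 10 non-hydrogen atoms.

Start with the groups on the reacting atoms of `[CH2:7]=[C:2](C)/[CH:5]=[C:1](\N)O`, an open-chain diene. C1 stands at one end of the diene and carries an amino group and a hydroxyl group. Its neighbour C5 carries one hydrogen and links C1 to C2. C2 carries a methyl group, and C7 at the other end is a methylene with two hydrogens. The drawing has double bonds at C1-C5 and C2-C7, with a single bond at C2-C5 between them. The two ends of the diene are the atoms that meet: C1-C7 forms. C1-C5 drops to a single bond, C2-C7 drops to a single bond, and C2-C5 rises to a double bond. At the saddle point C1, C5, C2 and C7 form a ring of four atoms. The product `C[C:2]1=[CH:5][C:1](N)(O)[CH2:7]1` holds a four-membered carbon ring. In it, C1 is a saturated carbon bearing both the amino and the hydroxyl group, C7 is a ring methylene, and C2 and C5 are the two alkene carbons of the ring.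

Gas phase, electronic energies, barriers from the minimum at the reactant end of the path; the geometries come from B3LYP-D3(BJ)/def2-SVP. 45.7 kcal/mol at B3LYP/def2-SVP, 45.4 kcal/mol at B3LYP-D3(BJ)/def2-SVP: this step's barrier moves by -0.3 kcal/mol between the two. Among the 388 steps of its class computed alike the median move is -0.5 kcal/mol; between -1.2 kcal/mol and +0.1 kcal/mol lie eight of ten: this step lies inside that span. A small median move, -0.5 kcal/mol: what counts on a next step of this class computed alike is the allowance, 0.7 kcal/mol around the barrier at B3LYP/def2-SVP with the median added: it held in eight of ten or more of these steps. With nothing added this step's barriers at B3LYP/def2-SVP and at B3LYP-D3(BJ)/def2-SVP lie 0.3 kcal/mol apart; once the median is added the distance is 0.2 kcal/mol (the sum: 45.2 kcal/mol): within the allowance. This step belongs to the 388 steps counted.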